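Study note on one step, forecast against calculation. The forecaster could see the structures, the bonds that change, the level and the medium, and none of the calculation's numbers. Here is the step as it saw it: `COC(=O)c1ccc(/[N:1]=[CH:3]/[CH:4]=[CH:6]\[CH3:5])cc1>>COC(=O)c1ccc([NH:1]/[CH:3]=[CH:4]\[CH:6]=[CH2:5])cc1`

The step drawn here, read from left to right, is a [1,5] sigmatropic shift of hydrogen from a methyl group, cis to the imine carbon and facing the lone pair of nitrogen, to the nitrogen of a 1-azadiene, giving a dienamine.

Reading the drawing first. C5 is the methyl carbon at the end of the chain and H5 is one of its three hydrogens. N1 is the imine nitrogen at the other end, and it carries the aryl ring with the ester group on both sides of the arrow. Between them run C3, C4 and C6. H5-C5 breaks and H5-N1 forms. In the drawing C3-N1 drops to a single bond and C4-C3 rises to a double bond. Further along, C6-C4 drops to a single bond and C5-C6 rises to a double bond.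

Now the forecaster's line of thought, kept short for later. The forecaster pictured H5 crossing the chain while the pi bonds reorganized at the same time. It reasoned that the cost would lie in breaking a carbon-hydrogen bond at what it mistook for an unactivated methyl group, though this methyl is in fact allylic. The forecaster thought the lone pair and the polarity of the imine should make nitrogen a better hydrogen acceptor than a terminal carbon. It expected a barrier somewhat below that of an all-carbon shift. The forecaster reasoned that the hydrogen should sit roughly midway between C5 and N1. It expected the forming H5-N1 to be a bit shorter than the stretched H5-C5, since it thought nitrogen-hydrogen bonds intrinsically shorter than carbon-hydrogen bonds. The step should be close to thermoneutral, the forecaster concluded, and that should give a central transition state.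

Then the calculation, and a note on conventions: energies are given in enthalpy at ωB97X-D/def2-SVP//B3LYP-D3(BJ)/def2-SVP in the gas phase and a barrier is counted from the minimum at the reactant end of the path, unless something else is named. For the climb out of the imine, the calculation gives a barrier that comes to 22.9 kcal/mol in enthalpy above the minimum at the reactant end of the path at ωB97X-D/def2-SVP//B3LYP-D3(BJ)/def2-SVP in the gas phase. The blind forecast of 32.0 kcal/mol for the barrier in enthalpy above the minimum at the reactant end of the path at ωB97X-D/def2-SVP//B3LYP-D3(BJ)/def2-SVP in the gas phase lies 9.1 kcal/mol over the calculated value. The whole step comes with a reaction energy of 0.3 kcal/mol in enthalpy between the minima at the two ends of the path at ωB97X-D/def2-SVP//B3LYP-D3(BJ)/def2-SVP in the gas phase.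

Next the moving hydrogen, one side at a time. On the carbon side the optimised structures have an H5-C5 distance of 1.10 Å at the reactant end of the path and an H5-C5 distance of 1.39 Å at the transition state. As to this breaking bond, the forecast of 1.40 Å for H5-C5 is 0.01 Å longer than the calculated value and counts as a hit. On the nitrogen side they have an H5-N1 distance of 1.02 Å at the product end of the path and an H5-N1 distance of 1.34 Å at the transition state. The forecast of 1.32 Å for H5-N1 is 0.02 Å shorter than the calculated value and counts as a hit.

Lengths alone leave the bonding open, and one more convention comes in here: the bond orders are of Wiberg's kind, in the IAO basis and the charges are IAO charges, at B3LYP-D3(BJ)/def2-SVP. The two bonds to hydrogen come out with an H5-N1 bond order of 0.43 at the transition state and an H5-C5 bond order of 0.46. Along the chain the computed structure has a C5-C6 bond order of 1.36 and a C4-C3 bond order of 1.36. The remaining two chain bonds have a C6-C4 bond order of 1.47 and a C3-N1 bond order of 1.48.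

How far has each bond come? H5-N1 has made 48% of its change in bond order, and H5-C5 has made 52% of its change in bond order. H5-C5 and H5-N1 are about equally far along at the transition state, and on average the two forming and breaking bonds stand at 50% of their change in bond order at the transition state. The calculation also gives a synchronicity of 0.96 at the transition state. Along the path the bonds change in one stage. On the look of the saddle region, the blind forecast that the transition state would be central holds: this is a central transition state.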